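`COC(C)(C)[C:3]#[CH:5].C1CO[BH:6]O1`

On one side of the triple bond stands a terminal carbon, C5, which carries a hydrogen; on the other stands C3, attached to a carbon that bears two methyl groups and a methoxy group. The boron atom B6 is part of a five-membered ring, held between two ring oxygens, and carries one hydrogen, H6. The reaction as drawn is `COC(C)(C)[C:3]#[CH:5].C1CO[BH:6]O1>>COC(C)(C)[C:3](=[CH2:5])[B:6]1OCCO1`. As drawn, from left to right, this step is a hydroboration of an alkyne by a free monomeric borane, boron and hydrogen adding to one side over four centres. Two bonds form, C3-B6 and C5-H6, and B6-H6 breaks. C3 and C5, joined by a triple bond in the alkyne, are joined by a double bond in the product, with boron on C3 and the former H6 on C5.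

The saddle point of this step and the minima on both sides were optimised at B3LYP-D3(BJ)/def2-SVP in gas phase, and each further level is a single point on those structures. How high is the barrier at each level, and how far apart do the levels place it for this one saddle point? Unless the sentence names something else, read every energy as electronic energy at B3LYP-D3(BJ)/def2-SVP in the gas phase and every barrier as measured from the separated molecules. The optimised saddle point carries a 28.8 kcal/mol barrier at B3LYP-D3(BJ)/def2-SVP in the gas phase, in electronic energy, above the separated molecules. A first single point on the same structures yields a 36.3 kcal/mol barrier at B3LYP/def2-SVP//B3LYP-D3(BJ)/def2-SVP in the gas phase, in electronic energy, above the separated molecules. The second yields a 32.5 kcal/mol barrier at M06-2X/def2-TZVP//B3LYP-D3(BJ)/def2-SVP in the gas phase, in electronic energy, above the separated molecules. The remaining pair shares one functional across two basis sets and yields a 26.9 kcal/mol barrier at ωB97X-D/def2-SVP//B3LYP-D3(BJ)/def2-SVP in the gas phase, in electronic energy, above the separated molecules and a 31.5 kcal/mol barrier at ωB97X-D/6-311+G(d,p)//B3LYP-D3(BJ)/def2-SVP in the gas phase, in electronic energy, above the separated molecules.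

Now the far end of the path. The step from the two reactants to the product carries a -52.9 kcal/mol reaction energy at B3LYP-D3(BJ)/def2-SVP in the gas phase, in electronic energy, between the separate, relaxed molecules of the two sides. The first two single points on the same minima give a -46.3 kcal/mol reaction energy at B3LYP/def2-SVP//B3LYP-D3(BJ)/def2-SVP in the gas phase, in electronic energy, between the separate, relaxed molecules of the two sides and a -47.2 kcal/mol reaction energy at M06-2X/def2-TZVP//B3LYP-D3(BJ)/def2-SVP in the gas phase, in electronic energy, between the separate, relaxed molecules of the two sides. The remaining pair gives a -54.8 kcal/mol reaction energy at ωB97X-D/def2-SVP//B3LYP-D3(BJ)/def2-SVP in the gas phase, in electronic energy, between the separate, relaxed molecules of the two sides and a -50.3 kcal/mol reaction energy at ωB97X-D/6-311+G(d,p)//B3LYP-D3(BJ)/def2-SVP in the gas phase, in electronic energy, between the separate, relaxed molecules of the two sides.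

How far, then, does each single point stand from the level of the geometry for the barrier? Taking the levels in the same order, in electronic energy in the gas phase, the change from B3LYP-D3(BJ)/def2-SVP to B3LYP/def2-SVP//B3LYP-D3(BJ)/def2-SVP raises the barrier, counted from the separated molecules, by 7.5 kcal/mol. For the second single point, in electronic energy in the gas phase, the change from B3LYP-D3(BJ)/def2-SVP to M06-2X/def2-TZVP//B3LYP-D3(BJ)/def2-SVP raises the barrier, counted from the separated molecules, by 3.7 kcal/mol. Within the remaining pair, in electronic energy in the gas phase, the change from B3LYP-D3(BJ)/def2-SVP to ωB97X-D/def2-SVP//B3LYP-D3(BJ)/def2-SVP lowers the barrier, counted from the separated molecules, by 1.9 kcal/mol. For its other member, in electronic energy in the gas phase, the change from B3LYP-D3(BJ)/def2-SVP to ωB97X-D/6-311+G(d,p)//B3LYP-D3(BJ)/def2-SVP raises the barrier, counted from the separated molecules, by 2.7 kcal/mol.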